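`CC/[CH:5]=[N+:7](/C)[O-:1].FC(F)[C:6]#[CH:9]>>CC[C@@H:5]1[N:7](C)[O:1][CH:9]=[C:6]1C(F)F`

`CC/[CH:5]=[N+:7](/C)[O-:1].N#CC[C:6]#[CH:9]>>CC[C@H:5]1[N:7](C)[O:1][CH:9]=[C:6]1CC#N`

Each of the two reactions drawn here, read from left to right, is a 1,3-dipolar cycloaddition of a nitrone to an alkyne.

One group on the alkyne is all that changes: C6 carries a difluoromethyl group in the difluoromethyl member and a cyanomethyl group in the cyanomethyl member. The nitrone is the same molecule in both reactions. Its C5 carries an ethyl group and a hydrogen, its N7 carries a methyl group, and the formal charges are plus on N7 and minus on O1. Each alkyne is terminal: C9 carries a hydrogen and is joined to C6 by the triple bond. In both members two new bonds form, C5-C6 and O1-C9, and no bond breaks. C5-N7 drops to a single bond, and C6-C9 goes from triple to double. The changed group sits directly on a reacting atom, C6, the atom that takes on the new bond to C5. The difluoromethyl group is one carbon bearing two fluorines and a hydrogen; the cyanomethyl group is a methylene with a cyano group on it. Each product is a five-membered ring running O1, N7, C5, C6, C9, with its double bond between C6 and C9. The ethyl group stays on C5, the methyl group on N7, and the changed group on C6.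

A gap is called only where it is larger than 1.0 kcal/mol; every barrier below is an electronic energy at B3LYP-D3(BJ)/def2-SVP; no structure is optimised anew in the solvent model: the geometries are the gas-phase ones; both members' barriers are counted from the separated molecules.

In the gas phase the barrier is 3.1 kcal/mol for the difluoromethyl member and 7.4 kcal/mol for the cyanomethyl member: the two lie 4.3 kcal/mol apart, and the difluoromethyl member has the lower barrier.

The barriers in a conductor-like polarizable continuum model of acetonitrile are 7.6 kcal/mol for the difluoromethyl member and 12.3 kcal/mol for the cyanomethyl member; the gap is 4.7 kcal/mol, and the lower barrier is the difluoromethyl member's.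

Between the gas phase and the conductor-like model of acetonitrile the two barriers move by +4.5 kcal/mol (the difluoromethyl member) and +4.9 kcal/mol (the cyanomethyl member); the gap between the two, counted as the cyanomethyl member's barrier less the difluoromethyl member's, changes from +4.3 kcal/mol to +4.7 kcal/mol, by 0.4 kcal/mol.

Among 266 counted pairs that 274 reactions of the class form, 4.0 kcal/mol is the median size of a barrier's move and 0.4 kcal/mol that of a gap's; eight of ten gaps move by 0.8 kcal/mol or less; 183 of the pairs have a gap that is called in the gas phase: in the conductor-like model of acetonitrile the order is kept in 162 of these, turned round in 1 and too close to call in 20; this pair is one of those counted.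

Where a further pair of the class comes in, the gap in the gas phase carries over to the conductor-like model of acetonitrile as it is, within 0.8 kcal/mol in eight cases of ten; against a gap's 0.4 kcal/mol, a barrier's own median move is 4.0 kcal/mol: twice as much or more; these numbers are on the change of medium alone, not on how true the continuum model is.

The gap of this pair moves by 0.4 kcal/mol, which lies within the 0.8 kcal/mol that covers eight cases of ten; the difluoromethyl member has the lower barrier in the gas phase and in the conductor-like model of acetonitrile alike: the order holds.

How often such an estimate holds was counted on some computed cases of the class; for further cases it may hold less often.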